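Which groups sit on or next to the reacting atoms? The reaction as drawn answers that: `F/[CH:3]=[CH:7]/[CH:1]=[CH2:6].O=C1CCC[C:5](Cl)=[CH:8]1>>O=C1CCC[C@:5]2(Cl)[CH2:6][CH:1]=[CH:7][C@H:3](F)[C@H:8]12`

As drawn, from left to right, this step is a Diels-Alder reaction.

What is each molecule, and what does each reacting atom carry? The diene `F/[CH:3]=[CH:7]/[CH:1]=[CH2:6]` is a fluorobutadiene whose four-carbon chain runs C3, C7, C1, C6. C3 bears the fluorine and one hydrogen, C7 and C1 bear one hydrogen each, and C6 is a methylene end. The partner `O=C1CCC[C:5](Cl)=[CH:8]1` is a chlorocyclohexenone with a six-membered ring. Its double bond is C5-C8. C5 bears the chlorine and a ring methylene group. C8 bears one hydrogen and stands next to the ring carbonyl group.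

Which bonds change, and between which atoms? Two bonds form. C6-C5 forms between the methylene end and the chlorine-bearing carbon. The new bond C3-C8 joins the fluorine-bearing carbon to the carbon next to the carbonyl group. Within the diene, C1-C7 rises to a double bond, C6-C1 drops to a single bond and C7-C3 drops to a single bond. In the partner, C5-C8 drops to a single bond.

What shape does the calculation give the transition state? It is endo, and at the saddle point the reacting atoms form a ring of six atoms.

What is new in the product? In `O=C1CCC[C@:5]2(Cl)[CH2:6][CH:1]=[CH:7][C@H:3](F)[C@H:8]12` a new six-membered ring of C5, C6, C1, C7, C3 and C8 shares the C5-C8 bond with the original ring. C5 now bears the chlorine at the ring fusion, C3 bears the fluorine and one hydrogen, and C8 bears one hydrogen at the ring fusion.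

Gas phase, electronic energies, barriers from the separated molecules; the geometries come from B3LYP-D3(BJ)/def2-SVP. Between B3LYP-D3(BJ)/def2-SVP and B3LYP-D3(BJ)/def2-TZVP this step's barrier moves by +5.1 kcal/mol: from 17.8 kcal/mol to 22.9 kcal/mol. Among the 3,831 steps of its class computed alike the median move is +4.1 kcal/mol; between +3.3 kcal/mol and +5.1 kcal/mol lie eight of ten: this step lies at the upper edge of that span. In eight of ten or more of these steps the class's median, added to the barrier at B3LYP-D3(BJ)/def2-SVP, gave the barrier at B3LYP-D3(BJ)/def2-TZVP to within 1.0 kcal/mol: on a next step of the class computed alike allow for that much. This step's own sum, 21.9 kcal/mol, misses its barrier at B3LYP-D3(BJ)/def2-TZVP by 1.0 kcal/mol: within the allowance.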